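Start with the drawing: `CS(=O)(=O)[N:8]=[N+:3]=[N-:7].CO[C:4](C)=[CH2:5]>>CO[C@:4]1(C)[N:7]=[N:3][N:8](S(C)(=O)=O)[CH2:5]1`. On the azide, N8 carries a sulfonyl group with a methyl on sulfur, N3 is the middle nitrogen and N7 the bare end. On the alkene, C4 carries a methoxy group and a methyl group, while C5 is a plain methylene end. As drawn, from left to right, this step is a 1,3-dipolar cycloaddition of an azide to an alkene. N8-C5 and N7-C4 are the two new bonds, and C5-C4 and N8-N3 each drop to a single bond. The ring that closes has five atoms: C4, C5, N8, N3 and N7.

When I read a computed barrier, I ask what the number actually is. How high is the climb? What happens to the figure from one kind of energy to the next? And from which starting point is it counted?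

The setting, unless another is named: electronic energy, ωB97M-V/def2-TZVP//B3LYP-D3(BJ)/def2-SVP, the gas phase, with a barrier measured from the separated molecules. The saddle point stands at a barrier of 23.8 kcal/mol at ωB97M-V/def2-TZVP//B3LYP-D3(BJ)/def2-SVP in the gas phase, in electronic energy, above the separated molecules.

Bare electronic energy is where the count opens. The first correction to it gives a barrier of 24.9 kcal/mol at ωB97M-V/def2-TZVP//B3LYP-D3(BJ)/def2-SVP in the gas phase, in electronic energy with zero-point energy, above the separated molecules. Enthalpy comes next, with a barrier of 24.2 kcal/mol at ωB97M-V/def2-TZVP//B3LYP-D3(BJ)/def2-SVP in the gas phase, in enthalpy, above the separated molecules. The next quantity is the one that enters the rate of a step: the work needed, at a set temperature and pressure, to bring the starting state up to the saddle point. For this saddle point the calculation arrives at a barrier of 38.4 kcal/mol at ωB97M-V/def2-TZVP//B3LYP-D3(BJ)/def2-SVP in the gas phase, in free energy (harmonic, 1 atm), above the separated molecules. Treating the low modes after Grimme gives a barrier of 38.7 kcal/mol at ωB97M-V/def2-TZVP//B3LYP-D3(BJ)/def2-SVP in the gas phase, in free energy (low modes after Grimme, 1 atm), above the separated molecules. Changing the standard state gives a barrier of 36.5 kcal/mol at ωB97M-V/def2-TZVP//B3LYP-D3(BJ)/def2-SVP in the gas phase, in free energy (harmonic, 1 M), above the separated molecules, and with the low modes handled after Grimme as well, a barrier of 36.8 kcal/mol at ωB97M-V/def2-TZVP//B3LYP-D3(BJ)/def2-SVP in the gas phase, in free energy (low modes after Grimme, 1 M), above the separated molecules.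

Every figure so far starts from the two molecules apart. The minimum at the reactant end of the path is a starting point of its own, and from there the step has a barrier of 28.9 kcal/mol at ωB97M-V/def2-TZVP//B3LYP-D3(BJ)/def2-SVP in the gas phase, in electronic energy, above the complex of the two partners. The free-energy count from the same place comes to a barrier of 32.4 kcal/mol at ωB97M-V/def2-TZVP//B3LYP-D3(BJ)/def2-SVP in the gas phase, in free energy (harmonic, 1 atm), above the complex of the two partners.

Now step back to the method used for the geometries, for the distance between the two zeros. Counted from the complex of the two partners the barrier in electronic energy at B3LYP-D3(BJ)/def2-SVP in the gas phase is 8.6 kcal/mol higher than counted from the separated molecules. The depth of the complex is no sharp number here: in a double-zeta basis close partners borrow each other's basis functions, and that lowers both the complex and the transition state by a few kcal/mol against the separated molecules.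

Where does the step lead? The step shows a reaction energy of -16.7 kcal/mol at B3LYP-D3(BJ)/def2-SVP in the gas phase, in electronic energy, between the minima at the two ends of the path. The step has a reaction energy of -22.3 kcal/mol at ωB97M-V/def2-TZVP//B3LYP-D3(BJ)/def2-SVP in the gas phase, in electronic energy, between the minima at the two ends of the path.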